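Let us start with the ring of `C[C@H:1]1[CH:2]=[C:4](C=O)[CH2:8][C:7](=O)[O:6]1` as drawn: six atoms, and we go round it. C1 carries a methyl group and is bound to the ring oxygen O6. C7 carries the carbonyl oxygen and stands between O6 and the methylene carbon C8. C4 carries the formyl group and shares the ring double bond with C2.

As drawn, from left to right, this step is a retro-hetero-Diels-Alder loss of carbon dioxide from a 3,6-dihydro-2-pyranone to a diene.

On the board we mark what has to change. C8-C7 breaks and C1-O6 breaks. C4-C2 drops to a single bond. C8-C4 rises to a double bond, C2-C1 rises to a double bond, and O6-C7 rises to a double bond. The products are the diene `C=C(C=O)/C=C/C` and carbon dioxide.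

We have the saddle point and the minima on both sides as optimised at B3LYP-D3(BJ)/def2-SVP, and every other level here is a single point on those geometries. How high is the barrier at the geometry's own level? What does each other level do to that number? And what happens to the reaction energy from level to level?

What follows is electronic energy at B3LYP-D3(BJ)/def2-SVP in the gas phase wherever nothing else is named, with each barrier counted from the reactant at its lowest located minimum.

We begin with the two levels that differ from the geometry's own in the basis set alone. Going from B3LYP-D3(BJ)/def2-SVP to B3LYP-D3(BJ)/6-31G(d)//B3LYP-D3(BJ)/def2-SVP, in electronic energy in the gas phase, moves the barrier, counted from the reactant at its lowest located minimum, by 0.7 kcal/mol, which counts as about the same. Now the second of this pair. Going from B3LYP-D3(BJ)/def2-SVP to B3LYP-D3(BJ)/def2-TZVP//B3LYP-D3(BJ)/def2-SVP, in electronic energy in the gas phase, lowers the barrier, counted from the reactant at its lowest located minimum, by 2.4 kcal/mol.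

Next we change the functional and keep the basis set of the geometry's own level. Going from B3LYP-D3(BJ)/def2-SVP to ωB97X-D/def2-SVP//B3LYP-D3(BJ)/def2-SVP, in electronic energy in the gas phase, raises the barrier, counted from the reactant at its lowest located minimum, by 7.6 kcal/mol. The remaining level pairs that other functional with a different basis set. Going from B3LYP-D3(BJ)/def2-SVP to ωB97X-D/def2-TZVP//B3LYP-D3(BJ)/def2-SVP, in electronic energy in the gas phase, raises the barrier, counted from the reactant at its lowest located minimum, by 5.3 kcal/mol.

Those are the shifts, so what are the heights themselves? We write them up in the same order, with the geometry's own level at the head. With the saddle point and the minima on both sides kept as optimised at B3LYP-D3(BJ)/def2-SVP, the barrier in electronic energy above the reactant at its lowest located minimum in the gas phase comes to 38.6 kcal/mol at B3LYP-D3(BJ)/def2-SVP, 37.9 kcal/mol at B3LYP-D3(BJ)/6-31G(d), 36.2 kcal/mol at B3LYP-D3(BJ)/def2-TZVP, 46.3 kcal/mol at ωB97X-D/def2-SVP and 43.9 kcal/mol at ωB97X-D/def2-TZVP.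

Now the reaction energies, in that order again, for `C[C@H]1C=C(C=O)CC(=O)O1` on one side and the diene with carbon dioxide on the other.

For this step the calculation gives a reaction energy in electronic energy between the separate, relaxed molecules of the two sides at B3LYP-D3(BJ)/def2-SVP in the gas phase that comes to 4.0 kcal/mol. Next on the board comes a reaction energy in electronic energy between the separate, relaxed molecules of the two sides at B3LYP-D3(BJ)/6-31G(d)//B3LYP-D3(BJ)/def2-SVP in the gas phase that comes to 5.1 kcal/mol. Beneath it we write a reaction energy in electronic energy between the separate, relaxed molecules of the two sides at B3LYP-D3(BJ)/def2-TZVP//B3LYP-D3(BJ)/def2-SVP in the gas phase that comes to -1.6 kcal/mol. The following line holds a reaction energy in electronic energy between the separate, relaxed molecules of the two sides at ωB97X-D/def2-SVP//B3LYP-D3(BJ)/def2-SVP in the gas phase that comes to 8.0 kcal/mol. We finish the column with a reaction energy in electronic energy between the separate, relaxed molecules of the two sides at ωB97X-D/def2-TZVP//B3LYP-D3(BJ)/def2-SVP in the gas phase that comes to 2.4 kcal/mol.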